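Look at this drawing with me, class: `C[N:2]([C@@H]1CC/C(=C\[C@@H](C(N[C@H](C(O)=O)/C=C2/C=C[C@@H](CC2)NC(=O)C)=O)NC(C)=O)C=C1)CCC[CH2:7][Br:5]>>[N+:2]1([C@@H]2CC/C(C=C2)=C\[C@H](NC(C)=O)C(N[C@H](C(O)=O)/C=C2\CC[C@H](C=C2)NC(C)=O)=O)([CH2:7]CCC1)C.[Br-:5]`. At first sight the forecaster reasoned that a neutral reactant would have to give a cation and an anion. As drawn, the step is a displacement of bromide by an amine of the same chain, which closes a ring. What might that charge separation cost you? The forecaster expected the transition state to pay for much of it, and it reasoned that the barrier should feel that bill.

What could lower the bill? The forecaster argued that the nitrogen would be a polarizable and fairly strong nucleophile because it carries three carbon substituents. Bromide should be a good leaving group with a weak bond to carbon. The four-carbon tether was thought to remove the penalties of approach. Closing a five-membered ring should still add some cost to the electronic barrier. The forecaster judged these costs and savings as one and reached a single figure for the barrier.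

Now the geometry: how far should each bond have moved at the saddle point? The forecaster reasoned that the leaving group should be far gone there, with the carbon-bromine bond strongly stretched from its normal length. In the forecaster's view the forming N2-C7 bond should be fairly short at that point, though longer than in the product.

With those expectations on the board, turn to the numbers. Geometries and energies were computed with OrbMol v2, a neural network potential. Keep one convention in mind: values are gas-phase electronic energy, counted from the minimum on the reactant side, unless said otherwise. How high is the barrier? The reactant faces a 25.0 kcal/mol barrier. The blind guess of 25.0 kcal/mol for the barrier is exactly the calculated value. Next comes a 1.4 kcal/mol reaction energy between the two end minima, the products staying together as an ion pair. The path was followed from one starting conformer.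

How far have the two bonds changed at the saddle point? GFN2-xTB gave the Wiberg bond orders. The transition state shows N2-C7 with a bond order of 0.36 at the saddle point and C7-Br5 with a bond order of 0.51.

Now the lengths, beginning with the carbon-bromine bond. The optimised structures give a C7-Br5 separation of 1.96 Å at the reactant end and a C7-Br5 distance of 2.54 Å at the saddle. The guess of 2.55 Å for C7-Br5 is 0.01 Å longer than the calculated value. What of the new bond? In the calculation you find N2-C7 of length 1.53 Å at the product end and an N2-C7 distance of 2.01 Å in the transition state. The forecast of 2.03 Å for N2-C7 is 0.02 Å longer than the calculated value. The potential was trained to match ωB97M-V with def2-TZVPD. The reaction energy is uphill only because nothing solvates the ions in the gas phase: in a polar solvent such a ring closure runs downhill, to the ammonium salt.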